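A: Begin with the groups beside the moving bond in this molecule: `[c:5]1([c:8](-[c:7]2[c:1]([C:3](F)(F)[F:9])ccc[cH:4]2)[n:10]c2c(Nc3cc(c(cc3)-n3cc(nc3)C)OC)cccn21)[CH3:2]`

B: Around C8-C7, C5 bears a methyl group, N10 is bare, C1 bears a trifluoromethyl group and C4 bears a hydrogen

A: The bond C8-C7 joins the five-membered ring of the fused system to a benzene ring. What happens about it?

B: What happens here is a turn about the bond linking two aromatic rings, through the flat form.

A: With only the drawing, the forecaster took the passage that kept methyl and trifluoromethyl on opposite sides as the kinder flat form. That form still carried trouble on each edge, with the methyl hydrogens, H2 among them, pressing against H4 as in a crowded biaryl, and fluorines such as F9 sitting near N10, where their lone pairs repelled the nitrogen lone pair. The forecaster allowed that the wider exterior angles of the five-membered ring eased part of this, that bending at the bond and turning the methyl and trifluoromethyl groups eased more, and that regained conjugation offered a small offset. The edges were costed about equally, with a little extra because the molecule had to absorb them together. The minimum was pictured as strongly twisted yet short of perpendicular, as the nitrogen side asked little and weak conjugation pulled toward the plane.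

B: What supplied the calculation?

A: Both energies and geometries were computed with a neural network potential, OrbMol v2.

B: How far do the rings turn?

A: The twist of one ring against the other is about 50° at the start, 1° in the transition state and about 50° at the end. For the twist at the start the forecast came to 62°, about 12° too wide.

B: Which atoms meet at the crossing?

A: At the saddle point C5 faces C4 and N10 faces C1. The torsion angle C5-C8-C7-C1 is 178° at the transition state.

B: And the contacts there?

A: Where C5 passes C4, H2···H4 closes to 2.06 Å in the transition state. Where N10 passes C1, the nearest approach is N10···F9 at 2.69 Å.

B: Does anything else move?

A: The group joined through C1-C3 turns as well. At the transition state the dihedral angle C7-C1-C3-F9 comes to -62°.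

B: Now the energies.

A: Barriers count from the first minimum, as gas-phase electronic energy, if nothing else is said. The path has a barrier of 7.9 kcal/mol in electronic energy.

B: The path began from one initial conformer.

A: The guess for the barrier in electronic energy, 9.0 kcal/mol, turned out 1.1 kcal/mol too high. The passage also holds a return barrier of 5.9 kcal/mol in electronic energy. The step ends 2.0 kcal/mol above its start in electronic energy.

B: And with thermal terms included?

A: The step carries a free energy barrier of 8.6 kcal/mol at 298 K (low modes treated after Grimme). In free energy at 298 K the end lies at 0.9 kcal/mol against the start.

B: What stands behind the energy scale?

A: The potential approximates ωB97M-V in def2-TZVPD.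

B: Does the bond angle at C8 give way?

A: The angle N10-C8-C7 is 122° at the start, 121° at the saddle and 121° at the end.

B: What lies outside this path?

A: Only this passage was computed, not the one that brings C5 past C1.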